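I begin with what is drawn. There are two molecules. One is `CC#N`, and with labels `[N:2]#[C:7][CH3:1]`. A methyl group, C1, sits on the cyano carbon C7, and C7 is triply bonded to N2. That is all of it. The other is `CC(C)=C=N`, with labels `C[C:11](=[C:8]=[NH:9])[CH3:5]`. C11 carries two methyl groups. C11 is doubly bonded to C8, and C8 is doubly bonded to N9. N9 bears one hydrogen. C8 has these two double bonds and nothing besides. One methyl group on C11 is C5, and one hydrogen on C5 is H5.

What does the opening step change? In step 1 C8-C7 and H5-N2 form and C5-H5 breaks. I place these on the drawing. C8 is the middle carbon of the cumulated pair of double bonds, and C7 is the cyano carbon: carbon meets carbon. H5 sits on the methyl carbon C5 in the reactant and on the cyano nitrogen N2 in the product. I count round: C8, C7, N2, H5, C5, C11, and C11 is bonded to C8. At the saddle point the reacting atoms form a ring of six atoms. Three other bonds of that ring change their order. C11-C8 drops to a single bond. C5-C11 rises to a double bond. The triple bond of the cyano group is drawn as a double bond in the product.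

How far has each bond come at the saddle point? I need the measures named: bond orders are Wiberg bond orders in the IAO basis and charges are IAO charges, at B3LYP-D3(BJ)/def2-SVP on the data set's geometries. The distances come out as C8-C7 at 1.98 Å and H5-N2 at 1.42 Å and C5-H5 at 1.28 Å at the saddle point of step 1. For the forming pair the calculation finds C8-C7 with a bond order of 0.46 and H5-N2 with a bond order of 0.36. The breaking bond is C5-H5 with a bond order of 0.53. Round the rest of the ring stand C11-C8 with a bond order of 1.32, C5-C11 with a bond order of 1.30 and C7-N2 with a bond order of 2.35.

That gives `[H]/N=C(C)\C(=N/[H])C(=C)C`, with labels `[H]/[N:9]=[C:8](\[C:7](=[N:2]/[H])[CH3:1])[C:11](C)=[CH2:5]`. I read it. One molecule, an open chain. C8 and C7 are bonded. Each holds a double bond to a nitrogen that bears one hydrogen: C8 to N9, C7 to N2. The hydrogen on N2 is H5. C7 holds its methyl group C1. C8 holds C11, and C11 has one methyl group and a methylene end, C5. I commit to that picture and carry the labels on, with a caution.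

Our convention, and no finding, settles which of several like atoms carries a label into the next step; apart from that an atom keeps its label through the whole chain.

Now the second step. In step 2 C1-C8 and C7-N9 form and C1-C7 breaks. On the drawing: the methyl carbon C1 is on C7 in the reactant and on C8 in the product. N9 is bonded to C8 alone among the carbons in the reactant; in the product it is bonded to C8 and to C7. C8 and C7 are bonded on both sides of this step. A three-membered ring of C8, C7 and N9 is what the product shows. C8-N9 drops to a single bond. At the saddle point the reacting atoms form a ring of four atoms: C1, C7, C8 and N9.

Where do the three changing bonds stand there? The optimised structure has C1-C7 at 2.15 Å and C1-C8 at 1.85 Å and C7-N9 at 2.41 Å at the saddle point of step 2. In bond orders I get C1-C7 with a bond order of 0.31, C1-C8 with a bond order of 0.52 and C7-N9 with a bond order of 0.26. Beside them stands C8-N9 with a bond order of 1.40.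

The closing structure is `[H]/N=C1/NC1(C)C(=C)C`, with labels `C[C:11]([C:8]1([CH3:1])/[C:7](=[N:2]\[H])[NH:9]1)=[CH2:5]`. I read it. C8 is a ring carbon with four single bonds: to C1, to C7, to N9 and to C11. N9 has one hydrogen and two ring bonds. C7 is the third ring atom and holds a double bond to N2 outside the ring; N2 bears the former H5. C11 has its methyl group and its double bond to C5.

From the first structure to the last, by the labels: C8-C7, H5-N2, C1-C8 and C7-N9 are there at the end and were not at the start; C5-H5 and C1-C7 were there at the start and are not at the end.

The structures are done. How high does each step stand?

All energies here are electronic energies, without zero-point or thermal corrections, at B3LYP-D3/TZVP in the gas phase; a barrier counts from the side before its step, each molecule optimised on its own. Energies: the RGD1 data set's own, at B3LYP-D3/TZVP; bond orders and charges: ours, at B3LYP-D3(BJ)/def2-SVP on its geometries; the set tied each saddle point to its reaction by a trained classifier and reports no path followed from any of them at a DFT level. The data set lists step 2 in the opposite direction: there the side told here as the reactant is listed as the product, and the barrier told here is counted from the data set's own energies of the saddle point and of that side.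

This chain is our joining of separate entries of the data set: one entry's product is the next entry's reactant, and its energies in the two entries agree within 0.05 kcal/mol. Whether a molecule would take this road is not something that the numbers say. The profile in kcal/mol, heights counted from the starting molecules: step 1, a barrier of 38.0 to a saddle point at 38.0, product at -10.6; step 2, a barrier of 86.1 to a saddle point at 75.5, product at 13.7.

I take the reverse direction first: from the product of step 1 it is 48.5 kcal/mol back over step 1's saddle point and 86.1 kcal/mol on over step 2's: the way back is the lower one. Then the closing structure: the end of this chain lies 13.7 kcal/mol above the starting molecules. Then the top: the highest point of this chain is the saddle point of step 2, 75.5 kcal/mol above the starting molecules. The two steps set against each other: the largest barrier, 86.1 kcal/mol, is step 2's, and no rise to a later saddle point is larger: judged by electronic energy, step 2 is the slowest step of this chain. And the bookkeeping for that saddle point: step 2's barrier, 86.1 kcal/mol, is counted from the product of step 1, which lies 10.6 kcal/mol below the starting molecules: so the saddle point of step 2 lies 75.5 kcal/mol above the starting molecules.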